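In `C[c:8]1[n:4][cH:1][cH:9][n:5][n:2]1` the ring carbon C8 carries a methyl group and stands between the ring nitrogens N2 and N4, while the other reacting ring carbon, C9, carries a hydrogen and is joined to N5 and C1. In `CC[C:10](C(=O)OC)=[CH2:6]` the alkene carbon C10 carries an ethyl group and the ester group, and C6 is a terminal methylene. The step as drawn is `C[c:8]1[n:4][cH:1][cH:9][n:5][n:2]1.CC[C:10](C(=O)OC)=[CH2:6]>>CC[C@:10]1(C(=O)OC)[C@:8]2(C)[N:4]=[CH:1][C@@H:9]([N:5]=[N:2]2)[CH2:6]1`. As drawn, from left to right, this step is a Diels-Alder reaction of an azine with an alkene. Two bonds form, C8-C10 and C9-C6, the alkene bond C6-C10 drops from double to single, and the drawn product has double bonds at N2-N5 and N4-C1.

How hard should this step be, judged from the structures alone? The forecaster reasoned that both partners were electron-poor. It expected no strong donor-acceptor match to ease the barrier.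

Which bond should move first? The forecaster argued that C8 and C10 would both become quaternary centres. It thought that contact would be hard to make. It reasoned that C9 was the more nucleophilic ring carbon and that C6 was the natural site for it to approach. It expected C9-C6 to change before C8-C10.

Where should the transition state stand, and how many stages should the path have? The forecaster reasoned that the loss of the ring would be repaid only once both bonds had closed, and it judged the transition state central. It expected no intermediate and one stage from end to end.

The calculation now takes over, and barriers are counted from the complex of the two partners; unless something else is named they are given in electronic energy, in the gas phase, at B3LYP-D3(BJ)/def2-SVP. By bond order is meant the Wiberg bond order in the IAO basis, by charge the IAO charge. The atoms to watch are C8 with C10 and C9 with C6: 24% into the stretch of the path in which the bonds change, the electronic energy at B3LYP-D3(BJ)/def2-SVP in the gas phase stands at 16.9 kcal/mol above the complex of the two partners; C8-C10 is 2.60 Å long (bond order 0.09), C9-C6 is 2.30 Å long (0.16).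

Where does the transition state lie? The transition state lies at 50% of the stretch of the path in which the bonds change. On the character of this point, the blind forecast that the transition state would be central holds: the two forming bonds have made 43% of their change in bond order at the transition state, on average: by that measure (under 40% early, over 60% late) it is central; where it lies on the way, in per cent of the stretch, is another measure.

How high is the barrier? The calculation gives a 26.4 kcal/mol barrier in electronic energy above the complex of the two partners at ωB97M-V/def2-TZVP//B3LYP-D3(BJ)/def2-SVP in the gas phase. Beside it stands a 24.6 kcal/mol barrier in electronic energy above the complex of the two partners at B3LYP-D3(BJ)/def2-SVP in the gas phase. The blind forecast of 28.0 kcal/mol for the barrier in electronic energy above the complex of the two partners at B3LYP-D3(BJ)/def2-SVP in the gas phase came out 3.4 kcal/mol too high.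

Do C8-C10 and C9-C6 change together or one after the other? The blind forecast that C9-C6 would change before C8-C10 along the path has the numbers leaning in its favour: they put C9-C6 ahead, though not by enough on every measure for a firm call. At the transition state, C9-C6 is further along than C8-C10. Read bond by bond, C9-C6 reaches half of its change at 48% of the stretch of the path in which the bonds change, and C8-C10 reaches half of its change at 65% of that stretch.

Now C8-C10 and C9-C6 once more: 77% into the stretch of the path in which the bonds change, the electronic energy at B3LYP-D3(BJ)/def2-SVP in the gas phase stands at 16.5 kcal/mol above the complex of the two partners; C8-C10 is 2.09 Å long (bond order 0.58), C9-C6 is 1.63 Å long (0.86).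

The point at 77% of that stretch is not the path's end: its energy stands 15.8 kcal/mol above the minimum at the product end of the path. The step has a reaction energy of 0.7 kcal/mol in electronic energy between the minima at the two ends of the path at B3LYP-D3(BJ)/def2-SVP in the gas phase.

How many stages does the path have? The blind forecast that the path would run in one stage holds: the path has a single stage. For steps of this kind the more reliable ωB97M-V/def2-TZVP puts the reaction energy about 6 kcal/mol lower than B3LYP-D3(BJ)/def2-SVP does, which would make it about -5 kcal/mol for this step. In electronic energy the step is therefore downhill, not uphill.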